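On seeing `O=[N+]([O-])/[CH:9]=[CH:1]/[O:7][CH2:4][CH:8]=[CH2:3]`, the forecaster thought of an allyl vinyl ether set up for a rearrangement through a ring of six reacting atoms. The drawn structures give the frame. C9 carries the nitro group and is double-bonded to C1. C1 is bonded to O7, O7 to the methylene carbon C4, C4 to C8, and C8 is double-bonded to the terminal carbon C3. In the product `O=[N+]([O-])[C@H:9]([CH2:3][CH:8]=[CH2:4])[CH:1]=[O:7]` the allyl piece has moved from oxygen to carbon. C9-C3 forms and O7-C4 breaks. C1-O7 rises to a double bond, which gives the aldehyde, and C4-C8 rises to a double bond, which gives the new terminal alkene. C9-C1 drops to a single bond, and C8-C3 drops to a single bond as well. The reacting atoms close a ring of six at the transition state, and the path treated is the boat.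

The forecaster reasoned from the place of the nitro group, on the carbon that takes the new bond. It reasoned that such a group would steady negative charge gathering on the vinyl ether part as the oxygen lets go of its methylene carbon. The breaking bond was therefore expected to be clearly stretched at the saddle point, while the new carbon-carbon contact was expected to be still long. For the height of the climb, the forecaster assumed that the parent rearrangement in its chair form would already cost a good deal. It thought that the nitro group would help only slightly, since the carbon bearing it should turn tetrahedral. The boat form was expected to cost extra over a chair, because the forecaster pictured the two allyl-like parts eclipsed over one another and bonded more weakly. As for the look of the saddle point, the forecaster judged that making and breaking would have come comparably far, and it guessed a central transition state.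

Now to the optimised geometry. The ether bond starts with an O7-C4 distance of 1.44 Å at the reactant end of the path, and the saddle point shows an O7-C4 distance of 2.00 Å at the transition state. For this bond, the forecast of 2.02 Å for O7-C4 was 0.02 Å too long, which counts as a hit. The new carbon-carbon contact comes next: the structure has a C9-C3 distance of 2.39 Å, on its way to a C9-C3 distance of 1.54 Å at the product end of the path. The blind forecast of 2.35 Å for C9-C3 at the transition state was 0.04 Å too short, which counts as a hit. The saddle point carries a single imaginary frequency of 399i cm-1, and both bonds take part in that motion: O7-C4 makes up 54% of the stretching of the two forming and breaking bonds in the imaginary mode, while C9-C3 makes up 46% of the stretching of the two forming and breaking bonds in the imaginary mode.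

How far has each bond come? A word on the measures used: the bond orders are of Wiberg's kind, in the IAO basis and the charges are IAO charges, at B3LYP-D3(BJ)/def2-SVP. The calculation finds an O7-C4 bond order of 0.36 at the transition state and a C9-C3 bond order of 0.27. Put as progress, O7-C4 has made 61% of its change in bond order, and C9-C3 has made 28% of its change in bond order. Breaking is thus further ahead of making than the forecaster expected when it guessed that the two would have come comparably far. As for the sequence, along the path O7-C4 changes before C9-C3, and the path has a single stage. The four bonds of the ring that only shift their order stand in between single and double: there is a C1-O7 bond order of 1.49 at the transition state and a C4-C8 bond order of 1.42, alongside a C9-C1 bond order of 1.39 and a C8-C3 bond order of 1.54. Averaged over making and breaking, the two forming and breaking bonds have made 44% of their change in bond order on average. On the position of the saddle point along the path, the blind forecast that the transition state would be central holds: the transition state is central.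

What remains is the energy. The convention: energies are given in free energy (harmonic, 1 M) at M06-2X/def2-TZVP//B3LYP-D3(BJ)/def2-SVP in the gas phase, unless something else is named, and a barrier is counted from the reactant at its lowest located minimum. The rearrangement to the aldehyde has a reaction energy in free energy (harmonic, 1 M) between the separate, relaxed molecules of the two sides at M06-2X/def2-TZVP//B3LYP-D3(BJ)/def2-SVP in the gas phase that comes to -13.3 kcal/mol. Getting over the boat saddle point takes a 37.5 kcal/mol barrier in free energy (harmonic, 1 M) above the reactant at its lowest located minimum at M06-2X/def2-TZVP//B3LYP-D3(BJ)/def2-SVP in the gas phase. Against that number, the blind forecast of 32.0 kcal/mol for the barrier in free energy (harmonic, 1 M) above the reactant at its lowest located minimum at M06-2X/def2-TZVP//B3LYP-D3(BJ)/def2-SVP in the gas phase was 5.5 kcal/mol too low.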